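What does it cost an aryl radical to close onto the terminal carbon of its own allyl group? Let us put the step on the board: `Clc1cc(cc(c1)F)CNC(=O)c1ccc(c(N(C[CH:7]=[CH2:2])C(C)=O)[c:4]1)Sc1ccc(Cl)cc1>>C1[CH:7][CH2:2][c:4]2c(N1C(C)=O)c(Sc1ccc(cc1)Cl)ccc2C(=O)NCc1cc(F)cc(Cl)c1`. This is a six-membered ring closure by an aryl radical onto an allyl group.

We read the left side first. C4 is the ring carbon with the unpaired electron. One of its ring neighbours carries the nitrogen, and the other carries the amide group, whose benzyl substituent bears chlorine and fluorine. The nitrogen holds an acetyl group and the allyl chain, and that chain has its double bond between C7 and the methylene carbon C2. On the far side of the nitrogen-bearing carbon, a sulfur links the ring to a chlorophenyl group.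

Now the right side. C2-C4 forms, C2-C7 drops to a single bond, and C7 carries the unpaired electron in the product as drawn. How long is the forming bond at the transition state? And how far has the double bond stretched there?

The optimised transition state has C2-C4 of length 2.31 Å at the saddle and a C2-C7 distance of 1.35 Å at the transition state. For the double bond, the calculation gives C2-C7 of length 1.33 Å at the reactant end of the path and a C2-C7 distance of 1.49 Å at the path's product end. For the forming bond, we write up a C2-C4 distance of 1.52 Å at the path's product end.

That brings us back to our opening question, and to where the step finishes. Now to the energies: barriers count from the path's first minimum, in gas-phase electronic energy. Behind the energies and coordinates stands a neural network potential named OrbMol v2. The closure meets a 6.7 kcal/mol barrier. For the step as a whole, we find a reaction energy of -33.7 kcal/mol, from start to end of the path. One initial conformer underlies the barrier. The potential imitates ωB97M-V/def2-TZVPD.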